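How far apart do the two calculated barriers of this step lie, and what allowance do I carry to a next step of its kind? Good question, and the drawing comes first. In `N[N:4]=[CH2:9].N[CH:6]=[O:1]>>N[N:4]1[CH:6](N)[O:1][CH2:9]1`, N4 bears an amino group and is double-bonded to the methylene end C9, while C6 bears an amino group and one hydrogen and is double-bonded to O1. The bonds that change in this step: a carbon-nitrogen bond forms, a carbon-oxygen bond forms, a carbon-nitrogen double bond becomes a single bond and a carbon-oxygen double bond becomes a single bond; the members of its class, steps that start from two molecules, drawn from a public data set and recomputed here, share this pattern. Membership goes by the changing bonds and by which of them share an atom, not by what else the molecules bear; the largest member has 9 non-hydrogen atoms. The left molecule is the hydrazone of formaldehyde, the right one is formamide, and its carbonyl oxygen O1 carries no further group. Two bonds form between the molecules: N4-C6 joins the hydrazone nitrogen to the carbonyl carbon, and C9-O1 joins the methylene carbon to the carbonyl oxygen. In the same step C6-O1 drops to a single bond and C9-N4 drops to a single bond. At the saddle point the reacting atoms form a ring of four atoms. The product `N[CH:6]1[O:1][CH2:9][N:4]1N` holds one new ring, N4, C6, O1 and C9 in turn: N4 now bears three single bonds, to C6, to C9 and to its amino group, C6 bears O1, N4, its amino group and its hydrogen, and C9 bears O1, N4 and two hydrogens. Gas phase, electronic energies, barriers from the separated molecules; the geometries come from B3LYP-D3(BJ)/def2-SVP. The barrier of this step: 52.9 kcal/mol at B3LYP-D3(BJ)/def2-SVP; 52.1 kcal/mol at ωB97M-V/def2-TZVP; the move, -0.8 kcal/mol. Of its class 88 steps are computed alike: for them that move has a median of +1.0 kcal/mol, and eight of ten lie between -0.4 kcal/mol and +2.4 kcal/mol: this step lies under the lower end of that span. Here the allowance outweighs the class's median move, +1.0 kcal/mol; what carries over to a next step computed alike is the barrier at B3LYP-D3(BJ)/def2-SVP plus the class's median, with an allowance of 1.4 kcal/mol, as an estimate of the barrier at ωB97M-V/def2-TZVP: the sum lay that near in eight of ten or more of the steps counted. This step's own barriers, 52.9 kcal/mol at B3LYP-D3(BJ)/def2-SVP and 52.1 kcal/mol at ωB97M-V/def2-TZVP, differ by 0.8 kcal/mol; adding the median gives 53.9 kcal/mol and leaves 1.8 kcal/mol: outside the allowance; for this one step adding the median widens the miss. This step belongs to the 88 steps counted.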